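Looking at what sits on the reacting atoms in `C[C@H](CC#N)[CH:8]=[O+:6][BH3-:9]>>C[C@H](CC#N)[CH2:8][O:6][BH2:9]`: C8 carries one hydrogen and a stereocentre bearing a methyl group and a cyanomethyl arm, O6 links C8 to B9, and B9 holds three hydrogens, H9 among them.

The step drawn here, read from left to right, is a hydride shift from boron to carbon in the Lewis adduct of a borane and a carbonyl compound.

Left side, `[BH3-:9][O+:6]=[CH:8][C@H](C)CC#N`: an aldehyde bound through its oxygen to a borane. C8 and O6 share a double bond, O6 has the formal plus charge and B9 the formal minus charge. Right side, `[BH2:9][O:6][CH2:8][C@H](C)CC#N`: an alkoxyborane with no formal charges. C8 is now a methylene carbon with the former H9 as one of its two hydrogens, and B9 keeps two hydrogens and has three neighbours. The H9-C8 bond is new on the product side, and the B9-H9 bond is gone. C8-O6 drops to a single bond.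

Both levels are run on one set of geometries, from B3LYP-D3(BJ)/def2-SVP; each reaction energy is taken between the reactant and the product, each at its lowest located minimum; the energies are electronic, in the gas phase.

For this step the calculation gives a reaction energy of -42.9 kcal/mol at M06-2X/def2-TZVP and of -40.6 kcal/mol at ωB97M-V/def2-TZVP: a shift of +2.3 kcal/mol.

Within the class, over 253 counted steps, the median shift is +2.2 kcal/mol and eight of ten fall between +1.8 kcal/mol and +2.6 kcal/mol; among those counted, this step lies inside that span.

On a further step of the class, its reaction energy at M06-2X/def2-TZVP plus 2.2 kcal/mol stands for the one at ωB97M-V/def2-TZVP, with a margin of 0.4 kcal/mol, that span's farthest reach from its median; it is the shift's spread that the margin measures: how near either level comes to the true value is another matter.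

On this step: -42.9 kcal/mol plus 2.2 kcal/mol gives -40.7 kcal/mol; at ωB97M-V/def2-TZVP the calculation gives -40.6 kcal/mol, a gap of 0.1 kcal/mol, inside the margin.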